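`C1C[C:4]([CH3:9])=[C:7]([C:5](C2CC2)=[O:1])C1>>C1C[C:4](=[CH2:9])/[C:7](=[C:5](/C2CC2)[OH:1])C1`

`Brc1ccc([C:5]([C:7]2=[C:4]([CH3:9])CCC2)=[O:1])cc1>>Brc1ccc(/[C:5](=[C:7]2\CCC[C:4]2=[CH2:9])[OH:1])cc1`

The two reactions drawn here belong to one class: read from left to right, each is a [1,5] sigmatropic shift of hydrogen from a methyl group, cis to the carbonyl group, to the oxygen of an enone or enal, giving a dienol.

In both the cyclopropyl member and the 4-bromophenyl member, the core stays the same. Each reactant is a ketone built on a five-membered carbon ring. The ring holds the double bond C4-C7, with a methyl group, C9, on C4 and the carbonyl carbon C5 on C7. C5 is double-bonded to O1.

The bond changes are also the same in both reactions. H9 starts as one of the methyl hydrogens on C9 and ends on the carbonyl oxygen: the H9-C9 bond breaks and the H9-O1 bond forms. Along the chain between those two ends, C9-C4 rises to a double bond, C4-C7 drops to a single bond, C7-C5 rises to a double bond, and C5-O1 drops to a single bond.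

The one change from member to member is the group on C5. In the cyclopropyl member it is a three-membered carbon ring. In the 4-bromophenyl member it is a benzene ring with bromine opposite the point of attachment. C5 keeps the same neighbours throughout and stands next to O1, the atom where the new bond forms. The group therefore sits next to that atom, on the carbonyl carbon of the reacting chain.

Each product is a dienol with both double bonds outside the ring, a terminal methylene at C4 and a hydroxyl group on C5.

Every barrier below is computed at B3LYP-D3(BJ)/def2-SVP in the gas phase; each structure is optimised at B3LYP-D3(BJ)/def2-SVP, and the harmonic frequencies are computed on it at the same level; which barrier is the lower is said only for gaps over 1.0 kcal/mol; the two barriers have the same kind of zero: the reactant at its lowest located minimum; a free energy here means 298.15 K and an ideal gas at 1 atm for every molecule.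

In electronic energy the calculation gives 29.6 kcal/mol for the cyclopropyl member and 28.2 kcal/mol for the 4-bromophenyl member: the two lie 1.4 kcal/mol apart, and the 4-bromophenyl member has the lower barrier.

In free energy, the cyclopropyl member has a barrier of 28.2 kcal/mol and the 4-bromophenyl member one of 26.4 kcal/mol, a gap of 1.8 kcal/mol with the 4-bromophenyl member as the lower.

The change from electronic energy to free energy moves the cyclopropyl member's barrier by -1.4 kcal/mol and the 4-bromophenyl member's by -1.8 kcal/mol; the gap between the two, counted as the 4-bromophenyl member's barrier less the cyclopropyl member's, changes from -1.4 kcal/mol to -1.8 kcal/mol, by 0.4 kcal/mol.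

Taking the counted pairs of the class together, 199 pairs of 138 reactions, 1.6 kcal/mol is the median size of a barrier's move and 0.2 kcal/mol that of a gap's; eight of ten gaps move by 0.4 kcal/mol or less; where the gap is called in electronic energy, in 77 pairs, the order holds in free energy in 66, turns in none and is too close to call in 11; this pair is among those counted.

Where a further pair of the class comes in, what the gap is in electronic energy serves as the estimate in free energy, and eight of ten stay within 0.4 kcal/mol of that; the barriers themselves move at least twice as far: 1.6 kcal/mol in the median against 0.2 kcal/mol; these numbers leave aside how near the harmonic treatment comes to the truth.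

This pair's own move of the gap, 0.4 kcal/mol, lies within the 0.4 kcal/mol that covers eight cases of ten; the 4-bromophenyl member has the lower barrier in electronic energy and in free energy alike: the order holds.

How often such an estimate holds was counted on some computed cases of the class; for further cases it may hold less often.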